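The fork in this case is one of orientation. The azide `Fc1ccc([N:6]=[N+:7]=[N-:5])cc1` and the allyl ether `COC[CH:9]=[CH2:2]` are the starting structures of both paths, and in both the three nitrogen atoms N6, N7 and N5 join the two alkene carbons C9 and C2 in a ring of five reacting atoms. What differs is which carbon meets which nitrogen. N6 carries the fluorophenyl group and N5 is the terminal nitrogen of the azide. C9 carries the methoxymethyl group and C2 is the methylene end of the alkene.

On the path named substituted carbon at terminal nitrogen, N5-C9 forms and N6-C2 forms, and the product is `COC[C@@H:9]1[CH2:2][N:6](c2ccc(F)cc2)[N:7]=[N:5]1`. On the path named substituted carbon at substituted nitrogen, N6-C9 forms and N5-C2 forms, and the product is `COC[C@H:9]1[CH2:2][N:5]=[N:7][N:6]1c1ccc(F)cc1`. In each product the alkene bond between C9 and C2 is drawn single, and one nitrogen-nitrogen double bond remains in the five-membered ring. The aryl group and the methoxymethyl group stand on neighbouring ring atoms in the second product and are separated by the methylene carbon in the first.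

Three questions are open. How far along the reaction coordinate does each saddle point lie? How evenly do the bond changes proceed in each orientation? How high is each barrier from the common zero?

A word on definitions comes before the electronic structure: the bond orders are of Wiberg's kind, in the IAO basis and the charges are IAO charges, at B3LYP-D3(BJ)/def2-SVP. On the position of the saddle points, the transition state is early in both paths. Several descriptors leave the two orientations undistinguished: the two paths are about the same in the mean share of their change in bond order that the two forming bonds have made, the charge on N6 and the charge on N5, all at the transition state. The discussion below is confined to what differs.

The first difference concerns the evenness of the bond changes around the ring, for which the calculation finds that the synchronicity at the transition state of the substituted carbon at terminal nitrogen path, 0.96, is larger than that at the transition state of the substituted carbon at substituted nitrogen path, 0.89.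

The second concerns the two alkene carbons, whose partners are exchanged between the orientations. With the substituted carbon at the terminal nitrogen, the saddle point shows a charge of -0.25 e on C2 at the transition state of the substituted carbon at terminal nitrogen path and a charge of -0.14 e on C9. With the substituted carbon at the substituted nitrogen, the optimised structure has a charge of -0.29 e on C2 at the transition state of the substituted carbon at substituted nitrogen path and a charge of -0.08 e on C9. Whether these charges bear on the barriers is a matter on which the calculation offers nothing further, and it is left open.

For the energies a convention is needed: what follows is electronic energy at ωB97M-V/def2-TZVP on geometries from B3LYP-D3(BJ)/def2-SVP in the gas phase wherever nothing else is named, with each barrier counted from the separated molecules. From the common zero of azide and allyl ether, the barrier in electronic energy above the separated molecules at ωB97M-V/def2-TZVP//B3LYP-D3(BJ)/def2-SVP in the gas phase on the substituted carbon at substituted nitrogen path, 18.1 kcal/mol, and that on the substituted carbon at terminal nitrogen path, 17.7 kcal/mol, are about the same. The gap is stated separately: the barrier in electronic energy above the separated molecules at ωB97M-V/def2-TZVP//B3LYP-D3(BJ)/def2-SVP in the gas phase of the substituted carbon at terminal nitrogen path and that of the substituted carbon at substituted nitrogen path lie 0.4 kcal/mol apart, which counts as about the same. On the verdict, the substituted carbon at terminal nitrogen path and the substituted carbon at substituted nitrogen path lie too close to name a winner.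

The product side can be set next to this. For the two triazoline regioisomers, the reaction energy in electronic energy between the separate, relaxed molecules of the two sides at ωB97M-V/def2-TZVP//B3LYP-D3(BJ)/def2-SVP in the gas phase on the substituted carbon at substituted nitrogen path, -31.1 kcal/mol, is higher than that on the substituted carbon at terminal nitrogen path, -32.2 kcal/mol.

What remains is how the comparison of barriers looks at the level at which the geometries themselves were obtained. There, the barrier in electronic energy above the separated molecules at B3LYP-D3(BJ)/def2-SVP in the gas phase on the substituted carbon at substituted nitrogen path, 11.0 kcal/mol, and that on the substituted carbon at terminal nitrogen path, 11.8 kcal/mol, are about the same.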